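In `N/[N:8]=[NH+:7]\[CH2-:9].O[CH3:2]>>N[NH:8][NH:7][CH2:9][CH2:2]O` the bonds to make are C2-C9 and N8-H2, and the bond to break is C2-H2. A class here gathers steps in which the same bonds change; in this step a carbon-carbon bond forms, a hydrogen-nitrogen bond forms, a carbon-hydrogen bond breaks and a nitrogen-nitrogen double bond becomes a single bond; its fellow members are steps that start from two molecules, from a public data set, recomputed here. For the class it counts which bonds change and which of them share an atom, nothing else in the molecules; no member has more than 9 non-hydrogen atoms.

Read the drawing the way you read any scheme, one molecule at a time. The first molecule is a chain of three nitrogens with a methylene carbon at one end. That carbon, C9, has two hydrogens and a formal negative charge, and it is bonded to N7. N7 has one hydrogen and a formal positive charge, and a double bond joins it to N8. N8 has no hydrogen as drawn; its other neighbour is an amino group. The second molecule is methanol: C2 bears a hydroxyl group and three hydrogens, and H2 is one of those three. At the saddle point the reacting atoms form a ring of five atoms, running C2, H2, N8, N7, C9 and back to C2. In the product the new C2-C9 bond links two methylene carbons, with the hydroxyl group on C2 and N7 on C9. N8 now bears the former H2, N8-N7 drops to a single bond, and N7 and C9 carry no formal charge, which gives an open chain with one hydrogen on each of N7 and N8.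

Measured from the separated molecules, the two barriers share one level, B3LYP-D3(BJ)/def2-SVP, which also gave geometries and harmonic frequencies; each gas counts as ideal, 1 atm, 298.15 K; in this class two molecules meet at the saddle point. To reach a free energy of activation the electronic barrier is corrected for zero-point energy, for thermal enthalpy and, through minus the temperature times its change, for entropy. A correction of +10.8 kcal/mol leads from this step's barrier of 41.0 kcal/mol in electronic energy to 51.8 kcal/mol in free energy. Two molecules become one unit at the saddle point, so free motion turns into vibration: the entropy term alone comes to +12.4 kcal/mol. In the 36 steps counted for this class the median correction is +9.2 kcal/mol, four in five from +8.4 kcal/mol to +10.7 kcal/mol; this step's correction lies over that range. With 9.2 kcal/mol added, the electronic barrier met the barrier in free energy within 1.5 kcal/mol in at least four of five counted steps; the same serves for a further step of the class. Here: 41.0 kcal/mol plus 9.2 kcal/mol makes 50.2 kcal/mol, against 51.8 kcal/mol computed: 1.6 kcal/mol apart, outside the margin.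

How often such an estimate holds was counted on some computed cases of the class; for further cases it may hold less often.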